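The step as drawn: `C[Se@@:5]([CH2:9][C:3](c1cccc(C#N)c1)=[CH2:1])=[O:2]>>C[Se:5][O:2][CH2:1][C:3](c1cccc(C#N)c1)=[CH2:9]`.

The forecaster thought at once of one cyclic transition state holding Se5, O2, C1, C3 and C9, with little charge separation.

As drawn, from left to right, this step is a [2,3]-sigmatropic rearrangement of an allylic sulfoxide or selenoxide (the Mislow-Evans type).

What do the structures offer to reason from? Selenium carries a methyl group, the oxygen O2 and the methylene carbon C9. C9 is joined to C3, and C3 bears the aryl ring with its cyano group and a double bond to the methylene end C1. On the other side of the arrow, O2 stands on C1, Se5-O2 has dropped from a double to a single bond, and the carbon-carbon double bond runs from C3 to C9.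

How high should the barrier be? The forecaster reasoned that a cyclic path with little charge separation should keep the barrier down. It judged that the aryl group with its meta cyano group would be a mild electron acceptor. It expected that group to lower the barrier slightly, and it expected the meta position to keep the effect small.

How stretched should the two bonds be at the saddle point? The forecaster reasoned that the selenoxide oxygen would be nucleophilic and that the carbon-selenium bond would be long and weak. It expected C9-Se5 to stretch a good way from its starting length, and it expected C1-O2 to stay well above its final length.

Where on the path should the saddle point sit? The forecaster argued that a soft breaking bond and a still extended forming bond would place the geometry between the two ends. It concluded that the transition state should be central.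

Now the calculation, beginning with the bond that breaks. The path opens with a C9-Se5 distance of 2.03 Å at the reactant end of the path and comes to a C9-Se5 distance of 2.45 Å at the transition state. The forecast of 2.45 Å for C9-Se5 was exactly right, which counts as a hit.

The bond that forms is next. Its end point is a C1-O2 distance of 1.42 Å at the product end of the path, and the saddle point itself has a C1-O2 distance of 2.09 Å at the transition state. On this distance, the forecast of 2.05 Å for C1-O2 was 0.04 Å too short, which counts as a hit.

How high is the climb to that geometry? For the energies, here the level is ωB97M-V/def2-TZVP//B3LYP-D3(BJ)/def2-SVP in the gas phase, energies are told in electronic energy and a barrier is measured from the reactant at its lowest located minimum, save where something else is named. The optimised saddle point stands at a 17.4 kcal/mol barrier at ωB97M-V/def2-TZVP//B3LYP-D3(BJ)/def2-SVP in the gas phase, in electronic energy, above the reactant at its lowest located minimum. The blind forecast of 18.0 kcal/mol for the barrier in electronic energy above the reactant at its lowest located minimum at ωB97M-V/def2-TZVP//B3LYP-D3(BJ)/def2-SVP in the gas phase was 0.6 kcal/mol too high, which counts as a hit.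

What lies on the far side? The full step comes with a -13.6 kcal/mol reaction energy at ωB97M-V/def2-TZVP//B3LYP-D3(BJ)/def2-SVP in the gas phase, in electronic energy, between the reactant and the product, each at its lowest located minimum.

What motion carries the atoms across the saddle point? The structure there has a single imaginary frequency of 281i cm-1. C1-O2 makes up 73% of the stretching of the two forming and breaking bonds in the imaginary mode, and C9-Se5 makes up 27% of the stretching of the two forming and breaking bonds in the imaginary mode. Along the path the bonds change in one stage.

What has happened to the electrons by that point? In what comes now, bond orders are Wiberg bond orders in the IAO basis and charges are IAO charges, at B3LYP-D3(BJ)/def2-SVP. Selenium is the atom to watch: the path begins with Se5 with a charge of 1.09 e at the reactant end of the path and arrives at Se5 with a charge of 0.78 e at the transition state.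

How far have the bonds come? The saddle point carries a bond order of 0.35 for C1-O2 and a bond order of 0.45 for C9-Se5. Around them in the ring stand a bond order of 1.35 for C3-C9, a bond order of 1.46 for C1-C3 and a bond order of 1.17 for Se5-O2. Measured along the way, C1-O2 has covered 34% of the way to its product bond order, and C9-Se5 has covered 44% of the way to its product bond order. The two forming and breaking bonds have made 39% of their change in bond order on average.

As to the place of the saddle point on the path, the blind forecast that the transition state would be central does not hold: the saddle point is early.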